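Notes to self on one starting structure and its two hydrogen shifts: `[CH2:4]=[C:8](/[CH:1]=[CH:5]\[CH:11]=[CH:7]/[CH3:10])c1ccccc1F`. Reading along the chain: C10 is the methyl end, then come C7, C11, C5 and C1, then C8, which carries the fluorinated phenyl ring, and finally C4, the methylene end. Three double bonds stand in a row along it, with single bonds between them. Both paths take H10 off C10, and H10-C10 breaks in each. What differs is the carbon that receives H10.

In the one-five hydrogen shift to Z-alkene, H10-C1 forms, and the shift spans five chain carbons, from C10 to C1: `C=C(c1ccccc1F)/[CH:1]=[CH:5]\[CH:11]=[CH:7]/[CH3:10]>>C=C(c1ccccc1F)[CH2:1]/[CH:5]=[CH:11]\[CH:7]=[CH2:10]`. On this path C10-C7 and C11-C5 each rise to a double bond, while C7-C11 and C5-C1 each drop to a single bond. In the one-seven hydrogen shift to EZ-alkenes, H10-C4 forms, and the shift spans all seven chain carbons: `Fc1ccccc1[C:8](=[CH2:4])/[CH:1]=[CH:5]\[CH:11]=[CH:7]/[CH3:10]>>Fc1ccccc1/[C:8]([CH3:4])=[CH:1]/[CH:5]=[CH:11]\[CH:7]=[CH2:10]`. The same four bond changes occur on this path, and in addition C1-C8 rises to a double bond and C8-C4 drops to a single bond. C4 ends as a methyl carbon.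

Open questions. How far has the new bond to hydrogen come at each transition state? Is H10 shared evenly between the carbon it leaves and the carbon it reaches? How high is each barrier from the shared reactant, and what does each reaction energy come to?

One convention to keep in mind: bond orders are Wiberg bond orders in the IAO basis and charges are IAO charges, at B3LYP-D3(BJ)/def2-SVP. Take the one-five hydrogen shift to Z-alkene up to its transition state: H10-C1 has made 47% of its change in bond order at the transition state of the one-five hydrogen shift to Z-alkene path. Comparing the two bonds to H10 there, at the transition state of the one-five hydrogen shift to Z-alkene path, H10-C10 and H10-C1 are about equally far along. Now the one-seven hydrogen shift to EZ-alkenes, with H10 heading for the methylene end: H10-C4 has made 48% of its change in bond order at the transition state of the one-seven hydrogen shift to EZ-alkenes path. The same comparison for this path: at the transition state of the one-seven hydrogen shift to EZ-alkenes path, H10-C10 and H10-C4 are about equally far along. And where does the saddle point stand along each path? The transition state is central in both paths.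

On the side of the departing hydrogen, the two paths are about the same in the share of its change in bond order that H10-C10 has made, the charge on H10 and the charge on C10, all at the transition state. The paths part at the receiving carbon, and the calculation has C1 with a charge of -0.21 e at the transition state of the one-five hydrogen shift to Z-alkene path, beside C4 with a charge of -0.33 e at the transition state of the one-seven hydrogen shift to EZ-alkenes path.

Now the energies. Energies are given in electronic energy at ωB97M-V/def2-TZVP//B3LYP-D3(BJ)/def2-SVP in the gas phase, unless something else is named, and a barrier is counted from the reactant at its lowest located minimum. How high are the two barriers? From the one-seven hydrogen shift to EZ-alkenes path to the one-five hydrogen shift to Z-alkene path the barrier in electronic energy above the reactant at its lowest located minimum at ωB97M-V/def2-TZVP//B3LYP-D3(BJ)/def2-SVP in the gas phase goes up by 14.6 kcal/mol, from 25.8 kcal/mol to 40.4 kcal/mol. For the verdict, the one-seven hydrogen shift to EZ-alkenes path is favoured over the one-five hydrogen shift to Z-alkene path, of the paths computed.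

What is the energy balance of each path, from reactant to product? The reaction energy in electronic energy between the separate, relaxed molecules of the two sides at ωB97M-V/def2-TZVP//B3LYP-D3(BJ)/def2-SVP in the gas phase on the one-seven hydrogen shift to EZ-alkenes path, -2.6 kcal/mol, is lower than that on the one-five hydrogen shift to Z-alkene path, 1.3 kcal/mol. A second pair of barriers to keep beside these: the barrier in electronic energy above the reactant at its lowest located minimum at B3LYP-D3(BJ)/def2-SVP in the gas phase on the one-seven hydrogen shift to EZ-alkenes path, 19.5 kcal/mol, is lower than that on the one-five hydrogen shift to Z-alkene path, 38.4 kcal/mol.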